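I start with the drawing. `CC(=O)C[S:9]C.C/C=C/[CH2:4][Cl:1]>>C/C=C/[CH2:4][S@+:9](C)CC(C)=O.[Cl-:1]`

On the left, S9 carries a methyl group and a methylene group, and that methylene is joined to a ketone carbon. C4 is a methylene group that bears Cl1. It is joined to one end of a carbon-carbon double bond, and the other end of that double bond bears a methyl group. On the right, S9 carries three carbons and a positive charge, and Cl1 stands alone as an anion. So S9-C4 forms and C4-Cl1 breaks. I have the bonds. Now I name the step.

The step drawn here, read from left to right, is a bimolecular alkylation of a sulfide by an alkyl halide to a sulfonium salt.

What should happen? The forecaster reasoned that the double bond should spread the charge building on C4 and ease the barrier. The ketone was thought to weaken S9 only slightly as a nucleophile. The forecaster argued that the polar medium would favour the charged products and the transition state. It inferred a figure for the barrier from these effects. The forecaster reasoned that a neutral nucleophile and a good leaving group should make both bond changes synchronous. It concluded that neither bond change would precede the other. The forecaster reasoned that charge-separated products should lie uphill and that the transition state would therefore sit past the midpoint. It concluded that the transition state would be late. The forecaster expected one stage and no intermediate.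

I turn to the calculation now. The level is B3LYP-D3(BJ)/ma-def2-SVP (with p functions on hydrogen) in a conductor-like polarizable continuum model of acetonitrile and the energies are given in electronic energy, unless something else is named; a barrier is counted from the complex of the two partners; the geometries were optimised in that medium too. By bond order is meant the Wiberg bond order in the IAO basis.

I watch S9, C4 and Cl1 along the path. 3% into the stretch of the path in which the bonds change, the electronic energy at B3LYP-D3(BJ)/ma-def2-SVP (with p functions on hydrogen) in a conductor-like polarizable continuum model of acetonitrile stands at 2.8 kcal/mol above the complex of the two partners; S9-C4 is 3.16 Å long (bond order 0.03), C4-Cl1 is 1.99 Å long (0.81).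

Where is the transition state? The transition state lies at 49% of the stretch of the path in which the bonds change. The blind forecast that the transition state would be late does not hold: the two forming and breaking bonds have made 50% of their change in bond order at the transition state, on average: by that measure (under 40% early, over 60% late) it is central; where it lies on the way, in per cent of the stretch, is another measure.

Then the shape of the path: the blind forecast that the path would run in one stage does not hold: the path runs in two stages through a single transition state, with no minimum between them.

Do the two bonds change together? The forecast that the two bonds would change together along the path does not hold: along the path S9-C4 lags behind C4-Cl1. I set the two midpoints next to each other: C4-Cl1 is half changed at 32% of the stretch of the path in which the bonds change, and S9-C4 is half changed at 67% of that stretch.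

How high is the climb? One figure is a 21.1 kcal/mol barrier in electronic energy above the complex of the two partners at ωB97M-V/def2-TZVP//B3LYP-D3(BJ)/ma-def2-SVP (with p functions on hydrogen) in a conductor-like polarizable continuum model of acetonitrile. The path's own figure is a 10.2 kcal/mol barrier in electronic energy above the complex of the two partners at B3LYP-D3(BJ)/ma-def2-SVP (with p functions on hydrogen) in a conductor-like polarizable continuum model of acetonitrile. The blind forecast of 22.0 kcal/mol for the barrier in electronic energy above the complex of the two partners at B3LYP-D3(BJ)/ma-def2-SVP (with p functions on hydrogen) in a conductor-like polarizable continuum model of acetonitrile was 11.8 kcal/mol too high.

I come back to S9-C4 and C4-Cl1. 98% into the stretch of the path in which the bonds change, the electronic energy at B3LYP-D3(BJ)/ma-def2-SVP (with p functions on hydrogen) in a conductor-like polarizable continuum model of acetonitrile stands at 2.0 kcal/mol above the complex of the two partners; S9-C4 is 2.01 Å long (bond order 0.81), C4-Cl1 is 3.16 Å long (0.03).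

At 98% of that stretch the path is not yet at its end: the energy there lies 7.9 kcal/mol above the minimum at the product end of the path.

The calculation gives a reaction energy of -5.9 kcal/mol in electronic energy between the minima at the two ends of the path at B3LYP-D3(BJ)/ma-def2-SVP (with p functions on hydrogen) in a conductor-like polarizable continuum model of acetonitrile.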